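In `[CH:6]#[N+:7][CH2-:1].CS/[CH:3]=[CH:2]/C>>CS[C@H:3]1[CH:6]=[N:7][CH2:1][C@@H:2]1C` two bonds have to be made, C6-C3 and C1-C2, and the drawn double bond C3-C2 drops to a single bond. The step drawn here, read from left to right, is a 1,3-dipolar cycloaddition of a nitrile ylide to an alkene. The atoms of both molecules all end up in the product, and every link present in the reactants is kept. The nitrile ylide `[CH:6]#[N+:7][CH2-:1]` is a chain of three heavy atoms: C6, N7 and C1. C6 is a terminal carbon with one hydrogen, joined to N7 by a triple bond. N7 carries the formal positive charge and bears no hydrogen. C1 is a methylene end with the formal negative charge, drawn with a single bond to N7. The alkene `C/[CH:2]=[CH:3]/SC` has a different group at each end of its double bond. C3 bears a methylthio group, attached through sulfur, and one hydrogen. C2 bears a methyl group and one hydrogen. The methylthio group and the methyl group are drawn on opposite sides of the double bond. As drawn, the terminal carbon C6 attaches to the sulfur-bearing carbon C3, and the methylene carbon C1 attaches to the methyl-bearing carbon C2. The product `CS[C@H:3]1[CH:6]=[N:7][CH2:1][C@@H:2]1C` has a new five-membered ring holding one nitrogen atom, and it is free of formal charges. In that ring a double bond joins C6 and N7, C3 keeps the methylthio group and C2 keeps the methyl group, and both of these carbons are stereocentres with the configurations drawn. Geometries from B3LYP-D3(BJ)/def2-SVP; on them electronic energies in the gas phase, barriers from the separated molecules. The barrier of this step: 8.7 kcal/mol at B3LYP-D3(BJ)/def2-SVP; 10.3 kcal/mol at B3LYP-D3(BJ)/def2-TZVP; the move, +1.6 kcal/mol. Over 102 steps of the class, computed alike, that change has a median of +1.8 kcal/mol; its middle eight tenths run from +1.4 kcal/mol to +2.2 kcal/mol: this step lies inside that span. A next step of this class computed alike: its barrier at B3LYP-D3(BJ)/def2-SVP plus the class's median, give or take 0.4 kcal/mol, is what to expect at B3LYP-D3(BJ)/def2-TZVP: it held in eight of ten or more of these steps. This step's own sum, 10.5 kcal/mol, misses its barrier at B3LYP-D3(BJ)/def2-TZVP by 0.2 kcal/mol: within the allowance.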